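On seeing `c1c(c2c(cccc2)c(c1)-c1cc(NS(=O)(c2ccc([C:4](C(C)C)=[CH2:7])cc2)=O)c(C(=O)O)cc1)C.C[N:3](C)[CH2:1]>>c1cc(C)c2c(c1-c1ccc(C(O)=O)c(c1)NS(=O)(=O)c1ccc([C:4]([CH2:7][CH2:1][N:3](C)C)C(C)C)cc1)cccc2`, the forecaster reasoned that the dimethylaminomethyl radical should attack the methylene carbon C7 through its C1 centre. The change drawn is an addition of a carbon radical to the unsubstituted end of a vinyl arene. As drawn, C7 is doubly bonded to C4, and C4 bears the isopropyl group and the aryl ring. C1 is the radical carbon, bonded to N3. The C7-C1 bond forms, C7-C4 becomes a single bond, and the unpaired electron stands on C4 in the product.

The forecaster thought the radical would be strongly nucleophilic because the nitrogen lone pair would donate into the singly occupied orbital on C1. It reasoned that the para sulfonamide group would lower the acceptor orbital of the styrene unit. The forecaster expected this polar match to stabilise the transition state through partial charge transfer. The forecaster judged the addition exothermic since a sigma bond would replace a pi bond and the new radical would be tertiary and benzylic. It inferred an early transition state with a long forming bond. Two factors were expected to work against a very low barrier. The forecaster argued that a radical stabilised by its nitrogen would gain less than a simple alkyl radical. It thought the isopropyl group would twist the aryl ring out of the alkene plane and limit benzylic delocalisation. It judged the direct penalty of that group at C7 to be small. It assumed that binding between the two partners would add to the intrinsic barrier. From these points it guessed a value for the barrier and one for the length of C7-C1.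

For the numbers, counting starts at the complex of the two partners, in gas-phase electronic energy. A neural network potential named OrbMol v2 provided both energies and geometries. For the overall step the calculation gives a reaction energy of -20.1 kcal/mol between the path's two minima. The climb comes out as a 5.2 kcal/mol barrier. The blind guess of 7.0 kcal/mol for the barrier was 1.8 kcal/mol too high. A single arrangement and conformer of the partners was followed, and a lower one may exist.

Bond lengths come next. For the alkene bond and the bond to nitrogen the computation gives C7-C4 at 1.33 Å at the reactant end and N3-C1 at 1.38 Å at the reactant end. Next come C7-C4 at 1.37 Å at the saddle and N3-C1 at 1.37 Å at the saddle point. On the other side stand C7-C4 at 1.50 Å at the end of the path and N3-C1 at 1.44 Å at the path's end. The new bond appears as C7-C1 at 1.56 Å in the path's last minimum. The other value for this bond is C7-C1 at 2.29 Å at the saddle. The guess of 2.33 Å for C7-C1 proved 0.04 Å too long. The potential was trained to match ωB97M-V in def2-TZVPD.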